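`C[C:7](O)=[O:5].N[CH:1](O)O`
`C[C:7](=O)[OH:9].N[CH:1](O)O`

Student: Acetic acid and this aminodiol can join at carbon in two ways, so how do I tell the two channels apart?

Which oxygen of the acid takes up H1, and what does that choice do to the barrier? Let us read the structures and ask the calculation one thing at a time.

The reactants are `C[C:7](O)=[O:5]` and `N[CH:1](O)O`. C1 carries an amino group, two hydroxyl groups and H1. C7 is the carboxyl carbon, bonded to a methyl group, to the carbonyl oxygen O5 and to the hydroxyl oxygen, which channel 2 labels O9.

Channel 1 is `C[C:7](O)=[O:5].N[CH:1](O)O>>C[C:7](O)([OH:5])[C:1](N)(O)O`. Here C1-C7 forms and H1-O5 forms, while C1-H1 breaks and C7-O5 drops to a single bond. The product is one molecule, `C[C:7](O)([OH:5])[C:1](N)(O)O`, in which C7 bears two hydroxyl groups.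

Channel 2 is `C[C:7](=O)[OH:9].N[CH:1](O)O>>C[C:7](=O)[C:1](N)(O)O.[OH2:9]`. Again C1-C7 forms and C1-H1 breaks. This time H1-O9 forms and C7-O9 breaks. The carbonyl group remains as drawn, and the products are `CC(=O)C(N)(O)O` and a molecule of water, `O`.

In both channels the reacting atoms form a ring of four atoms at the transition state. The fork lies in the oxygen that closes this ring. Three questions are open. How far have the bonds changed at each saddle point? How high is each barrier? What differs between the two saddle points?

A word on terms: by bond order is meant the Wiberg bond order in the IAO basis, by charge the IAO charge, at B3LYP-D3(BJ)/def2-SVP on the data set's geometries.

Take channel 1. In the calculation, on average the three forming and breaking bonds stand at 49% of their change in bond order at the transition state of channel 1. Among its bonds, at the transition state of channel 1, C1-C7 is less advanced than H1-O5, and C1-H1 is further along than C1-C7 at the transition state of channel 1.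

Now channel 2, where on average the four forming and breaking bonds stand at 50% of their change in bond order at the transition state of channel 2. For its bonds, at the transition state of channel 2, C1-C7 is less advanced than C1-H1, and at the transition state of channel 2, C1-H1 is further along than H1-O9.

On the position of the saddle points, the transition state is central in both channels. How evenly do the bonds change within each ring? The computed answer is that the synchronicity at the transition state of channel 2, 0.87, is larger than that at the transition state of channel 1, 0.77.

For the energies we need a convention: the level is B3LYP-D3/TZVP in the gas phase and the energies are given in electronic energy, unless something else is named; a barrier is counted from the separate reactants, each as the data set optimised it on its own. The energies are the RGD1 data set's own, at B3LYP-D3/TZVP; the set assigned each saddle point to its reaction with a trained classifier and reports no path followed from any of them at a DFT level; bond orders and charges are ours, at B3LYP-D3(BJ)/def2-SVP on the data set's geometries.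

With that in place, the barriers: going from channel 1 to channel 2 lowers the barrier in electronic energy at B3LYP-D3/TZVP in the gas phase (above the separate reactants, each as the data set optimised it on its own) by 4.4 kcal/mol, from 72.9 kcal/mol to 68.5 kcal/mol. The verdict of the calculation is that channel 2 has the lower barrier of the two channels told here.

What about the two product sides? Here the reaction energy in electronic energy at B3LYP-D3/TZVP in the gas phase (between the molecules of the two sides, each as the data set optimised it on its own) on channel 1, -5.2 kcal/mol, is lower than that on channel 2, 4.2 kcal/mol.

The remaining question concerns the charges on the four ring atoms. For the hydrogen that changes hands, the charge on H1 at the transition state of channel 1, 0.33 e, and that at the transition state of channel 2, 0.31 e, are about the same. The oxygen that receives it has a charge of -0.59 e on O5 at the transition state of channel 1, and its counterpart has a charge of -0.57 e on O9 at the transition state of channel 2. At the carboxyl carbon, the charge on C7 at the transition state of channel 2, 0.45 e, is more negative than that at the transition state of channel 1, 0.55 e. At the carbon that gives up H1, the charge on C1 at the transition state of channel 1, 0.21 e, is more negative than that at the transition state of channel 2, 0.29 e.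

Does the charge on C1 go along with the barrier in this pair?

In this pair the lower barrier in electronic energy at B3LYP-D3/TZVP in the gas phase goes with the more positive charge on C1 at the transition state.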